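In `c1ccc(C[S:1][O:8][CH2:7][C:4]#[CH:6])cc1>>c1ccc(C[S@:1]([CH:6]=[C:4]=[CH2:7])=[O:8])cc1`, the reactant carries a benzyl group on S1: a methylene unit links S1 to a phenyl ring of six carbons. S1 has one other neighbour, O8, and O8 is joined in turn to C7. C7 is a methylene carbon with two hydrogens, and it links O8 to C4. C4 and C6 share a triple bond, and C6 is the alkyne end, with one hydrogen. The step drawn here, read from left to right, is a [2,3]-sigmatropic rearrangement of a propargylic sulfenate to an allenyl sulfoxide.

In the reactant, S1 and C6 are not bonded: the chain between them runs through O8, C7 and C4. No bond of the phenyl ring or of the benzylic methylene stands among those that change. Five bonds are involved, all among S1, O8, C7, C4 and C6, and at the saddle point these reacting atoms form a ring of five atoms. The new bond in the product is C6-S1, and C7-O8 breaks, which leaves O8 attached to S1 alone. O8-S1 rises to a double bond. C4-C7 rises to a double bond as well, and C6-C4, triple in the reactant, is a double bond in the product. C6 now bears S1 and one hydrogen, C4 stands between two double bonds, and C7 is a methylene end. S1 now bears the benzyl group, C6 and O8, and it is drawn as a stereocentre with a specified configuration.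

The geometries come from B3LYP-D3(BJ)/def2-SVP; the barriers, electronic energies in the gas phase, count from the reactant at its lowest located minimum. This step's barrier is 21.4 kcal/mol at B3LYP-D3(BJ)/def2-SVP and 23.1 kcal/mol at ωB97M-V/def2-TZVP: it moves by +1.7 kcal/mol. Over 66 steps of the class, computed alike, that change has a median of +1.5 kcal/mol; its middle eight tenths run from +0.2 kcal/mol to +2.8 kcal/mol: this step lies inside that span. What to allow for on a next step of this class computed alike: 1.3 kcal/mol around the barrier at B3LYP-D3(BJ)/def2-SVP with the class's median added, as in eight of ten or more of these steps. For this step too the sum came within the allowance: 22.9 kcal/mol, 0.2 kcal/mol from its barrier at ωB97M-V/def2-TZVP; without the median added the miss is 1.7 kcal/mol; this step is one of the 66 steps counted.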